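A: Begin with what the forecaster could see. It had the two drawn structures, the bonds that change, the method and the medium. It had no number from the calculation.

B: And the structures themselves?

A: The reactant is `CC#CC=O`, the product `C=C=C=CO`. With labels the step reads `[CH3:8][C:2]#[C:4][CH:3]=[O:6]>>[OH:6][CH:3]=[C:4]=[C:2]=[CH2:8]`. A methyl group, C8, sits on one end of a triple bond, and an aldehyde, C3 with O6, sits on the other end. One methyl hydrogen, H8, moves from carbon to oxygen.

B: In bonds, then: C8-H8 breaks and O6-H8 forms. What happens to the chain between them?

A: C8-C2 rises to a double bond. C2-C4 is drawn triple in the reactant and double in the product. C4-C3 rises to a double bond. C3-O6 drops to a single bond. Counting C8, C2, C4, C3, O6 and H8, the reacting atoms make a ring of six.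

B: What did the forecaster make of that ring?

A: The forecaster reasoned that the alkyne would hold its carbon chain linear. It expected that the hydrogen could reach the oxygen only once the triple bond had been bent strongly. That bending should cost energy on top of the cost of breaking the bond from carbon to hydrogen.

B: Did it count on any polar help?

A: The forecaster thought that there would be none. It reasoned that the methyl hydrogen would not be especially acidic in a shift of this kind. It also expected the oxygen lone pair to line up with the hydrogen only after the skeleton had been distorted. The barrier should therefore stand above that of ordinary hydrogen shifts in flexible chains.

B: And the place of the transition state on the path?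

A: The forecaster judged that the cumulated enol would be less stable than the conjugated starting aldehyde. From an uphill step it expected a late transition state. The breaking bond should then be stretched beyond its normal length, and the forming bond should be approaching its normal length. The hydrogen was expected to sit somewhat closer to oxygen than to carbon.

B: Now the calculation. Geometry before energy, please.

A: The saddle point is marked by a single imaginary frequency of 1486i cm-1. For reference, the calculation gives C8-H8 at 1.10 Å at the reactant end of the path and O6-H8 at 0.97 Å at the product end of the path. At the saddle point it finds lengths of 1.24 Å for O6-H8 and 1.53 Å for C8-H8 at the transition state.

B: How do the two bonds to hydrogen share the motion?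

A: The path has a single stage, and along the path C8-H8 and O6-H8 change together. In the vibration itself, of the stretching of the two forming and breaking bonds in the imaginary mode, O6-H8 makes up 51%.

B: I would like bond orders too. What do they mean here?

A: A word on definitions: bond orders are Wiberg bond orders in the IAO basis and charges are IAO charges, at B3LYP-D3(BJ)/def2-SVP. For the hydrogen the calculation gives a bond order of 0.35 for C8-H8 at the transition state and a bond order of 0.47 for O6-H8. On the scale of progress, the two forming and breaking bonds have made 59% of their change in bond order on average.

B: And the carbon chain at that point?

A: The calculation gives a bond order of 1.48 for C8-C2 and a bond order of 2.17 for C2-C4. At the aldehyde end it gives a bond order of 1.20 for C4-C3 and a bond order of 1.55 for C3-O6.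

B: Does the hydrogen carry charge as it crosses?

A: The calculation puts 0.17 e on H8 at the reactant end of the path and 0.28 e on H8 at the transition state.

B: Then the energies. What is the convention?

A: On that, unless something else is named, an energy here is an electronic energy at ωB97M-V/def2-TZVP on geometries from B3LYP-D3(BJ)/def2-SVP in the gas phase, and a barrier is counted from the minimum at the reactant end of the path. The calculation gives a barrier of 61.7 kcal/mol in electronic energy above the minimum at the reactant end of the path at ωB97M-V/def2-TZVP//B3LYP-D3(BJ)/def2-SVP in the gas phase. For the step as a whole it gives a reaction energy of 16.7 kcal/mol in electronic energy between the minima at the two ends of the path at ωB97M-V/def2-TZVP//B3LYP-D3(BJ)/def2-SVP in the gas phase.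

B: Take the guesses one at a time. The barrier?

A: On the barrier, the blind forecast of 65.0 kcal/mol for the barrier in electronic energy above the minimum at the reactant end of the path at ωB97M-V/def2-TZVP//B3LYP-D3(BJ)/def2-SVP in the gas phase came out 3.3 kcal/mol too high.

B: The character of the transition state?

A: On that point, the blind forecast that the transition state would be late does not hold: the transition state is central.

B: The forming bond?

A: For the bond to oxygen, the blind forecast of 1.25 Å for O6-H8 at the transition state came out 0.01 Å too long, which counts as a hit.

B: And the breaking bond?

A: For the bond to carbon, the forecast of 1.40 Å for C8-H8 came out 0.13 Å too short, which counts as a hit.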